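Read the drawing first: `[cH:7]1[cH:11][n:8][n:9][cH:2][n:6]1.CC(=O)O[CH:4]=[CH2:1]>>CC(=O)O[C@@H:4]1[C@H:11]2[CH:7]=[N:6][C@H:2]([N:9]=[N:8]2)[CH2:1]1`. The azine is a six-membered ring with three nitrogens and no substituents. In that ring C2 sits between N9 and N6, while C11 has N8 on one side and C7 on the other. On the alkene, C4 carries the acetate oxygen and C1 is a bare methylene end. In the product C1 is bonded to C2 and C4 to C11, so C2-C1 and C11-C4 are the new bonds. N8-N9 and C7-N6 are drawn there as double bonds. As drawn, from left to right, this step is a Diels-Alder reaction of an azine with an alkene.

How hard should this be? The forecaster reasoned that the ring would have to give up its special ring stabilisation on the way to the transition state. The forecaster thought that the oxygen on C4 and the three ring nitrogens should lower that cost compared with a plain alkene. For the overall energy change, the forecaster argued that two new carbon-carbon sigma bonds should outweigh the lost alkene pi bond and the lost ring stabilisation. The forecaster judged that the azo bridge in the bicyclic adduct should eat into that gain, and that the adduct should still lie below the separated reactants.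

Now for real figures: what follows is electronic energy at ωB97M-V/def2-TZVP on geometries from B3LYP-D3(BJ)/def2-SVP in the gas phase wherever nothing else is named, with each barrier counted from the separated molecules. The calculation finds a barrier in electronic energy above the separated molecules at ωB97M-V/def2-TZVP//B3LYP-D3(BJ)/def2-SVP in the gas phase that comes to 19.6 kcal/mol. The blind forecast of 23.0 kcal/mol for the barrier in electronic energy above the separated molecules at ωB97M-V/def2-TZVP//B3LYP-D3(BJ)/def2-SVP in the gas phase lies 3.4 kcal/mol over the calculated value.

A chemist planning a reaction wants to know what this figure becomes once the molecules vibrate and warm up. The first correction brings a barrier in electronic energy with zero-point energy above the separated molecules at ωB97M-V/def2-TZVP//B3LYP-D3(BJ)/def2-SVP in the gas phase that comes to 21.3 kcal/mol. Next on the ladder stands a barrier in enthalpy above the separated molecules at ωB97M-V/def2-TZVP//B3LYP-D3(BJ)/def2-SVP in the gas phase that comes to 20.4 kcal/mol.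

The following rung holds a barrier in free energy (harmonic, 1 atm) above the separated molecules at ωB97M-V/def2-TZVP//B3LYP-D3(BJ)/def2-SVP in the gas phase that comes to 34.8 kcal/mol. The free energy of activation is the difference in free energy between the transition state and the starting molecules, and it is the number tied to how fast a reaction goes. A different handling of the soft vibrations brings a barrier in free energy (low modes after Grimme, 1 atm) above the separated molecules at ωB97M-V/def2-TZVP//B3LYP-D3(BJ)/def2-SVP in the gas phase that comes to 35.2 kcal/mol. The standard state is the remaining choice, and here the calculation has a barrier in free energy (harmonic, 1 M) above the separated molecules at ωB97M-V/def2-TZVP//B3LYP-D3(BJ)/def2-SVP in the gas phase that comes to 32.9 kcal/mol and a barrier in free energy (low modes after Grimme, 1 M) above the separated molecules at ωB97M-V/def2-TZVP//B3LYP-D3(BJ)/def2-SVP in the gas phase that comes to 33.3 kcal/mol.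

The two molecules can also sit together before any bond changes, and that gives a second place to start the count. From that start, the climb comes out as a barrier in electronic energy above the complex of the two partners at ωB97M-V/def2-TZVP//B3LYP-D3(BJ)/def2-SVP in the gas phase that comes to 26.1 kcal/mol. Beside it stands a barrier in free energy (harmonic, 1 atm) above the complex of the two partners at ωB97M-V/def2-TZVP//B3LYP-D3(BJ)/def2-SVP in the gas phase that comes to 29.9 kcal/mol. Counted from the complex of the two partners the barrier in electronic energy at B3LYP-D3(BJ)/def2-SVP in the gas phase is 8.5 kcal/mol higher than counted from the separated molecules. One caution: in a basis of this size each partner borrows the other's basis functions once the two are close, which lowers the complex and the transition state by a few kcal/mol against the separated molecules (basis-set superposition).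

The step finishes in the bicyclic adduct, and the calculation arrives at a reaction energy in electronic energy between the minima at the two ends of the path at B3LYP-D3(BJ)/def2-SVP in the gas phase that comes to -7.0 kcal/mol. Next comes a reaction energy in electronic energy between the minima at the two ends of the path at ωB97M-V/def2-TZVP//B3LYP-D3(BJ)/def2-SVP in the gas phase that comes to -13.2 kcal/mol. The final figure is a reaction energy in electronic energy between the separate, relaxed molecules of the two sides at ωB97M-V/def2-TZVP//B3LYP-D3(BJ)/def2-SVP in the gas phase that comes to -19.8 kcal/mol. The blind forecast of -21.0 kcal/mol for the reaction energy in electronic energy between the separate, relaxed molecules of the two sides at ωB97M-V/def2-TZVP//B3LYP-D3(BJ)/def2-SVP in the gas phase lies 1.2 kcal/mol under the calculated value and counts as a hit.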